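The bonds to break and to make stand in `C[C:9]1=[CH:2][CH:8]=[C:5](C2OCCO2)[CH2:7][S:10](=O)(=O)[CH2:6]1>>C[C:9](/[CH:2]=[CH:8]\[C:5](C1OCCO1)=[CH2:7])=[CH2:6].O=[S:10]=O`: C7-S10 and C6-S10 break, C7-C5, C8-C2 and C9-C6 each rise to a double bond, and C5-C8 and C2-C9 each drop to a single bond.

As drawn, from left to right, this step is a cheletropic loss of sulfur dioxide from a 2,7-dihydrothiepine 1,1-dioxide to a hexa-1,3,5-triene whose middle double bond is cis along the chain.

The starting material, `C[C:9]1=[CH:2][CH:8]=[C:5](C2OCCO2)[CH2:7][S:10](=O)(=O)[CH2:6]1`, is a seven-membered ring of six carbons and one sulfur. S10 is a sulfone sulfur: it carries two oxygens and stands between the methylene carbons C7 and C6, each of which bears two hydrogens and no substituent. Round the ring from C6 come C9, C2, C8, C5 and C7. C9 carries a methyl group, and C2 and C8 carry one hydrogen each. C5 carries a dioxolane ring, attached through the carbon that lies between that ring's two oxygens. The two substituted ring carbons, C9 and C5, each stand next to a methylene carbon of the sulfone and are set apart by C2 and C8.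

S10 leaves with its two oxygens as sulfur dioxide, `O=S=O`. The seven-membered ring is gone, and what remains is the open chain `[CH2:6]=[C:9](C)/[CH:2]=[CH:8]\[C:5](=[CH2:7])C1OCCO1`, with a terminal methylene group at each end: C7 on the carbon that bears the dioxolane ring, and C6 on the carbon that bears the methyl group.

Geometries from B3LYP-D3(BJ)/def2-SVP; on them electronic energies in the gas phase, barriers from the reactant at its lowest located minimum.

This step's barrier is 35.2 kcal/mol at M06-2X/def2-TZVP and 37.7 kcal/mol at ωB97M-V/def2-TZVP: it moves by +2.5 kcal/mol.

The 109 steps of its class computed alike show +2.7 kcal/mol in the median for that change, eight of ten between +2.5 kcal/mol and +3.0 kcal/mol: this step lies at the lower edge of that span.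

For a next step computed alike expect the barrier at ωB97M-V/def2-TZVP within 0.3 kcal/mol of its barrier at M06-2X/def2-TZVP plus the class's median: in the class itself that held for eight of ten or more of the steps.

If nothing is added, this step's barrier at M06-2X/def2-TZVP is 2.5 kcal/mol off the one at ωB97M-V/def2-TZVP; the class's median added gives a sum of 37.9 kcal/mol, 0.2 kcal/mol away: within the allowance.

None of the 109 steps counted is this step.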